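`CC(=O)[C@@H:9]1[CH:6]=[CH:1][CH2:4][S@:3](=O)[O:8]1`

Two bonds have to break, C4-S3 and C9-O8, in the step `CC(=O)[C@@H:9]1[CH:6]=[CH:1][CH2:4][S@:3](=O)[O:8]1>>CC(=O)/[CH:9]=[CH:6]/[CH:1]=[CH2:4].O=[S:3]=[O:8]`. Both lie in one ring of the reactant, and that ring has six members: S3, O8, C9, C6, C1 and C4. C9 is a ring carbon that carries the acetyl group and one hydrogen. C4 is a methylene carbon bonded to S3 and C1. S3 carries a further oxygen outside the ring, and C6 and C1 share the only carbon-carbon double bond of the ring. The step drawn here, read from left to right, is a retro-hetero-Diels-Alder loss of sulfur dioxide from a sultine to a diene.

C4 and C9 are the two ends of a four-carbon unit, so each end of that unit loses its bond to the fragment that holds S3. C4-S3 joins carbon to sulfur, and C9-O8 joins carbon to oxygen. S3 leaves with O8 and its other oxygen as `O=[S:3]=[O:8]`, while C9, C6, C1 and C4 stay linked in the chain of `[CH2:4]=[CH:1]/[CH:6]=[CH:9]/C(C)=O`, with the acetyl group still on C9. In the drawing, C1-C6 drops to a single bond, C4-C1 and C6-C9 each rise to a double bond, and O8-S3 rises to a double bond as well. The reacting atoms form a ring of six atoms at the transition state, which is endo and s-cis: the carbonyl group on C9 has its oxygen on the same side of its bond to C9 as the forming double bond C6-C9.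

The structures leave open the height of the climb and the place of the transition state on the path. For the energies, what follows is electronic energy at B3LYP-D3(BJ)/def2-SVP in the gas phase wherever nothing else is named, with each barrier counted from the minimum at the reactant end of the path. Throughout, by bond order is meant the Wiberg bond order in the IAO basis. In the calculation, along the path the bonds change in one stage.

How high is the barrier? The climb comes out as a barrier of 21.3 kcal/mol in electronic energy above the minimum at the reactant end of the path at B3LYP-D3(BJ)/def2-SVP in the gas phase, beside a barrier of 25.1 kcal/mol in electronic energy above the minimum at the reactant end of the path at ωB97M-V/def2-TZVP//B3LYP-D3(BJ)/def2-SVP in the gas phase. Where on the path does the transition state lie? The transition state lies at 41% of the stretch of the path in which the bonds change. And what is its position by bond order? The two breaking bonds have made 51% of their change in bond order at the transition state, on average: by that measure (under 40% early, over 60% late) it is central; where it lies on the way, in per cent of the stretch, is another measure.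

Attention now turns to C4-S3 and C9-O8 themselves: at 51% of the stretch of the path in which the bonds change the electronic energy at B3LYP-D3(BJ)/def2-SVP in the gas phase is 20.3 kcal/mol above the minimum at the reactant end of the path, with C4-S3 at 2.27 Å (bond order 0.36), C9-O8 at 2.08 Å (0.28). The same two bonds are the ones to read again, from S3 to C4 and from O8 to C9: at 97% of that stretch the energy is 10.6 kcal/mol, with C4-S3 at 2.75 Å (bond order 0.09), C9-O8 at 2.55 Å (0.05). At 97% of that stretch the path is not yet at its end: the energy there lies 2.9 kcal/mol above the minimum at the product end of the path. The calculation gives a 7.7 kcal/mol reaction energy in electronic energy between the minima at the two ends of the path at B3LYP-D3(BJ)/def2-SVP in the gas phase.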